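`C[Se@:7](=[O:9])[C:2](C)(C)[CH2:3]CC1CC1>>C[Se:7][OH:9].C[C:2](C)=[CH:3]CC1CC1`

`C[Se@@:7](=[O:9])[C:2](C)(C)[CH2:3]CC(F)F>>C[Se:7][OH:9].C[C:2](C)=[CH:3]CC(F)F`

Each of the two reactions drawn here, read from left to right, is a selenoxide syn elimination.

The cyclopropyl member and the difluoromethyl member share one reacting core: Se7 carries a methyl group, a double bond to O9 and a single bond to C2, while C2 carries two methyl groups and is joined to C3, a methylene carbon that bears H3. In both reactions H3-O9 forms, H3-C3 breaks and C2-Se7 breaks, so H3 passes from C3 to O9 and selenium leaves the carbon chain. C3-C2 rises to a double bond. Beyond C3 the chain continues with one unlabelled methylene carbon, whose own bonds stay as drawn. The one change between the two stands on that carbon: the cyclopropyl member bears there a cyclopropyl group, a saturated ring of three carbons, and the difluoromethyl member a difluoromethyl group, one carbon bearing two fluorine atoms and one hydrogen. The changed group is attached to the carbon next to C3, one carbon away from the reacting atoms. Each reaction gives two products. The selenium product is common to both members: Se7 bears the methyl group and a single bond to O9, and O9 bears the former H3. The other product is an alkene with two methyl groups on C2 and, on C3, the methylene carbon with the changed group.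

No lower barrier is named where the two lie within 1.0 kcal/mol; the zero of both barriers is the reactant at its lowest located minimum; no structure is optimised anew for either level: the geometries are those of B3LYP-D3(BJ)/def2-SVP; every barrier below is an electronic energy in the gas phase. The barriers at B3LYP-D3(BJ)/def2-SVP are 15.8 kcal/mol for the cyclopropyl member and 17.1 kcal/mol for the difluoromethyl member, a gap of 1.3 kcal/mol with the cyclopropyl member as the lower. The cyclopropyl member's barrier stands at 24.4 kcal/mol and the difluoromethyl member's at 23.7 kcal/mol at ωB97M-V/def2-TZVP: 0.7 kcal/mol apart, and so too close to call. The cyclopropyl member's barrier moves by +8.6 kcal/mol from B3LYP-D3(BJ)/def2-SVP to ωB97M-V/def2-TZVP, the difluoromethyl member's by +6.6 kcal/mol: the gap (the difluoromethyl member's barrier less the cyclopropyl member's) goes from +1.3 kcal/mol to -0.7 kcal/mol and so moves by 2.0 kcal/mol. For the 76 pairs counted in this class, which 74 reactions make up, the same change of level moves a barrier by 7.8 kcal/mol in the median and a pair's gap by 0.9 kcal/mol, sizes without sign; eight of ten gaps move by 1.8 kcal/mol or less; of the 50 pairs whose gap is called at B3LYP-D3(BJ)/def2-SVP, the order at ωB97M-V/def2-TZVP is the same in 39, the reverse in none and too close to call in 11; this pair is one of those counted. If a further pair of this class is in question, take the gap at B3LYP-D3(BJ)/def2-SVP as the estimate of the gap at ωB97M-V/def2-TZVP, usually to within 1.8 kcal/mol; the barriers themselves move at least twice as far: 7.8 kcal/mol in the median against 0.9 kcal/mol; these numbers leave aside how near either level comes to the truth. For this pair the gap's move is 2.0 kcal/mol: beyond the 1.8 kcal/mol that covers eight cases of ten; the cyclopropyl member has the lower barrier at B3LYP-D3(BJ)/def2-SVP; at ωB97M-V/def2-TZVP the two are too close to call.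

How often such an estimate holds was counted on some computed cases of the class; for further cases it may hold less often.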